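`[H]/N=[C:7](/O)[C:8](=C)/[C:5](O)=[N:4]/C`

Two bonds carry this step: C7-N4 forms and C7-C8 breaks. In the starting material `[H]/N=[C:7](/O)[C:8](=C)/[C:5](O)=[N:4]/C`, C7 bears a hydroxyl group and an imine nitrogen, and it hangs on C8, the carbon that also holds the terminal methylene group. C8 is joined to C5, and C5 is double-bonded to N4, the nitrogen with the methyl group. In the product `[H]/N=[C:7](/O)[N:4](C)[C:5](O)=[C:8]=C`, C7 has left C8 and sits on N4. As drawn, C5-N4 drops to a single bond and C5-C8 rises to a double bond, so C8 ends up as the middle carbon of an allene. The whole carbon group on C7 moves across from one neighbour of C5 to the other.

At the saddle point the reacting atoms C7, C8, C5 and N4 form a ring of four atoms. The saddle point and the minima on both sides of it were optimised at B3LYP-D3(BJ)/def2-SVP, and the other levels are single points on those structures.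

What does a chemist want to know from this? How high is the climb to that four-membered arrangement? Where does the product lie against the starting material? And how much does the number move when the level is changed? A convention comes ahead of any energy: the level is B3LYP-D3(BJ)/def2-SVP in the gas phase and the energies are given in electronic energy, unless something else is named; a barrier is counted from the minimum at the reactant end of the path.

For the climb, the barrier in electronic energy above the minimum at the reactant end of the path in the gas phase, always with the saddle point and the minima on both sides as optimised at B3LYP-D3(BJ)/def2-SVP, comes to 61.9 kcal/mol at B3LYP-D3(BJ)/def2-SVP, 61.9 kcal/mol at B3LYP/def2-SVP and 63.7 kcal/mol at ωB97M-V/def2-TZVP.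

Now the two ends of the path. At the geometry's own level the calculation gives a 20.3 kcal/mol reaction energy in electronic energy between the minima at the two ends of the path at B3LYP-D3(BJ)/def2-SVP in the gas phase. The same method taken with the correction term left out gives a 20.5 kcal/mol reaction energy in electronic energy between the minima at the two ends of the path at B3LYP/def2-SVP//B3LYP-D3(BJ)/def2-SVP in the gas phase. The third level gives a 22.2 kcal/mol reaction energy in electronic energy between the minima at the two ends of the path at ωB97M-V/def2-TZVP//B3LYP-D3(BJ)/def2-SVP in the gas phase.

That leaves the shifts of the barrier against the geometry's own level, in the same order. According to the calculation, in electronic energy in the gas phase, the change from B3LYP-D3(BJ)/def2-SVP to B3LYP/def2-SVP//B3LYP-D3(BJ)/def2-SVP moves the barrier, counted from the minimum at the reactant end of the path, by 0.1 kcal/mol, which counts as about the same. For the third level, in electronic energy in the gas phase, the change from B3LYP-D3(BJ)/def2-SVP to ωB97M-V/def2-TZVP//B3LYP-D3(BJ)/def2-SVP raises the barrier, counted from the minimum at the reactant end of the path, by 1.8 kcal/mol.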